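The groups at the reacting atoms can be read straight from the drawing, with an oxazole ring on one ring carbon and an isopropylidene group on another: `CC(C)=[C:1]1[O:8][C:4](=O)[C@H:7]1c1ncco1>>CC(C)=[C:1]=[O:8].O=[C:4]=[CH:7]c1ncco1`. As drawn, from left to right, this step is a [2+2] cycloreversion of a 4-alkylidene beta-lactone to two ketenes. The reactant `CC(C)=[C:1]1[O:8][C:4](=O)[C@H:7]1c1ncco1` is a four-membered lactone with a carbon-carbon double bond outside the ring. C1 is bonded to O8 and C7, and its double bond runs to the carbon bearing two methyl groups. O8 links C1 to C4, the carbonyl carbon, whose doubly bonded oxygen lies outside the ring. C7 stands between C4 and C1 and carries one hydrogen and the oxazole ring, attached through the oxazole carbon between its nitrogen and oxygen. The product side has two separate molecules. One is `CC(C)=[C:1]=[O:8]`, dimethylketene, built from C1, O8 and the isopropylidene carbons. The other is `O=[C:4]=[CH:7]c1ncco1`, a ketene built from C4, its carbonyl oxygen and C7, with the hydrogen and the oxazole ring on C7. Two bonds break: C7-C1 and C4-O8. O8-C1 rises to a double bond, and C7-C4 rises to a double bond. Only the level of the energy changes: the geometries are those of B3LYP-D3(BJ)/def2-SVP; reaction energies are differences between the separate, relaxed molecules of the two sides; all energies are electronic energies in the gas phase. At B3LYP/def2-SVP this step's reaction energy is 23.8 kcal/mol; at B3LYP-D3(BJ)/def2-SVP it is 29.0 kcal/mol: the reaction energy shifts by +5.2 kcal/mol. Over 54 counted steps of this class, the median shift is +3.9 kcal/mol, with eight of ten between +3.2 kcal/mol and +5.5 kcal/mol; this step is among those counted and lies inside that span. Given a further step of the class, the class's rule gives its reaction energy at B3LYP-D3(BJ)/def2-SVP as the one at B3LYP/def2-SVP plus 3.9 kcal/mol, with a margin of 1.6 kcal/mol (how far the span above reaches from its median); that margin is on the change of level alone. This step by the rule: 23.8 kcal/mol plus 3.9 kcal/mol comes to 27.7 kcal/mol; the calculation at B3LYP-D3(BJ)/def2-SVP has 29.0 kcal/mol, a gap of 1.3 kcal/mol, inside the margin.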